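The bonds that have to change in `Fc1ccc([C:8]2([C:5](=[O:4])[N-:2][Cl:9])CCC2)cc1>>Fc1ccc([C:8]2([N:2]=[C:5]=[O:4])CCC2)cc1.[Cl-:9]` are these: C8-N2 forms, C8-C5 breaks and N2-Cl9 breaks. C5-N2 rises to a double bond. The step drawn here, read from left to right, is a Hofmann rearrangement of an N-haloamide anion to an isocyanate and a halide ion.

The carbon ring of the reactant has four atoms and bears a fluorophenyl group. C8 carries that group, its two ring bonds and C5. C5 carries O4 and N2, and N2 carries Cl9 and the negative charge. On the right, N2 stands on C8, and the chloride ion has left. One saddle point joins these two sides. How high is it, and how many numbers can fairly be called its barrier?

The height comes first, and a height needs a convention. The level is ωB97M-V/def2-TZVP//B3LYP-D3(BJ)/ma-def2-SVP (with p functions on hydrogen) in a conductor-like polarizable continuum model of water, the energies are given in electronic energy and a barrier is counted from the reactant at its lowest located minimum, unless something else is named; the geometries were optimised in that medium too. The step faces a barrier of 21.2 kcal/mol in electronic energy above the reactant at its lowest located minimum at ωB97M-V/def2-TZVP//B3LYP-D3(BJ)/ma-def2-SVP (with p functions on hydrogen) in a conductor-like polarizable continuum model of water.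

What becomes of that figure when the bare electronic energy gives way to the next kind of energy? The saddle point now stands at a barrier of 19.6 kcal/mol in electronic energy with zero-point energy above the reactant at its lowest located minimum at ωB97M-V/def2-TZVP//B3LYP-D3(BJ)/ma-def2-SVP (with p functions on hydrogen) in a conductor-like polarizable continuum model of water.

What about enthalpy? The enthalpy of activation is the difference in enthalpy between the saddle point and the reactant. For this step the calculation finds a barrier of 19.8 kcal/mol in enthalpy above the reactant at its lowest located minimum at ωB97M-V/def2-TZVP//B3LYP-D3(BJ)/ma-def2-SVP (with p functions on hydrogen) in a conductor-like polarizable continuum model of water.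

And free energy? The same saddle point carries a barrier of 19.0 kcal/mol in free energy (harmonic, 1 atm) above the reactant at its lowest located minimum at ωB97M-V/def2-TZVP//B3LYP-D3(BJ)/ma-def2-SVP (with p functions on hydrogen) in a conductor-like polarizable continuum model of water.

How much hangs on the treatment of the low modes? The step has a barrier of 19.1 kcal/mol in free energy (low modes after Grimme, 1 atm) above the reactant at its lowest located minimum at ωB97M-V/def2-TZVP//B3LYP-D3(BJ)/ma-def2-SVP (with p functions on hydrogen) in a conductor-like polarizable continuum model of water.

What does the standard state do to these two free energies? The harmonic treatment brings a barrier of 19.0 kcal/mol in free energy (harmonic, 1 M) above the reactant at its lowest located minimum at ωB97M-V/def2-TZVP//B3LYP-D3(BJ)/ma-def2-SVP (with p functions on hydrogen) in a conductor-like polarizable continuum model of water. The treatment after Grimme brings a barrier of 19.1 kcal/mol in free energy (low modes after Grimme, 1 M) above the reactant at its lowest located minimum at ωB97M-V/def2-TZVP//B3LYP-D3(BJ)/ma-def2-SVP (with p functions on hydrogen) in a conductor-like polarizable continuum model of water.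

From where is all this counted? Every figure so far starts at the reactant at its lowest located minimum. The path also has a minimum at its own reactant end, and from there the step shows a barrier of 21.2 kcal/mol in electronic energy above the minimum at the reactant end of the path at ωB97M-V/def2-TZVP//B3LYP-D3(BJ)/ma-def2-SVP (with p functions on hydrogen) in a conductor-like polarizable continuum model of water.

Where does the step lead? On the far side of the saddle point stand the isocyanate and the chloride ion.

The step has a reaction energy that comes to -38.9 kcal/mol in electronic energy between the minima at the two ends of the path at ωB97M-V/def2-TZVP//B3LYP-D3(BJ)/ma-def2-SVP (with p functions on hydrogen) in a conductor-like polarizable continuum model of water.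

The step also has a reaction energy that comes to -46.0 kcal/mol in electronic energy between the minima at the two ends of the path at B3LYP-D3(BJ)/ma-def2-SVP (with p functions on hydrogen) in a conductor-like polarizable continuum model of water.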